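In `C[N:6]([CH:5]=[O:4])[CH:2](C)C>>C/[N:6]=[CH:5]/[O:4][CH:2](C)C`, N6 carries a methyl group, the formyl carbon C5 and the secondary carbon C2, while C2 carries two methyl groups and one hydrogen. A class here gathers steps in which the same bonds change; in this step a carbon-oxygen bond forms, a carbon-nitrogen bond breaks, a carbon-nitrogen single bond becomes a double bond and a carbon-oxygen double bond becomes a single bond; its fellow members are steps that start from one molecule, from two public data sets, recomputed here. For the class it counts which bonds change and which of them share an atom, nothing else in the molecule; no member has more than 10 non-hydrogen atoms. The reactant is a tertiary formamide, and N6 is its amide nitrogen, with no hydrogen on it. C5 bears one hydrogen and stands between the two heteroatoms, with a double bond to O4 and a single bond to N6. O4 is a terminal carbonyl oxygen with no other partner as drawn. No atom in either structure carries a formal charge, and reactant and product are isomers: the step adds and removes no atom. The isopropyl group on N6 is the unit that shifts, and its attachment carbon C2 passes from N6 to O4, the two ends of the chain through C5. C2-N6 breaks and C2-O4 forms, and in either structure C2 has one bond to a heteroatom. At the saddle point, C2, O4, C5 and N6 form a ring of four atoms. N6-C5 rises to a double bond and C5-O4 drops to a single bond. The product is an imidate: N6 now bears the methyl group and the double bond to C5, and O4 links C5 to C2. Gas phase, electronic energies, barriers from the minimum at the reactant end of the path; the geometries come from B3LYP-D3(BJ)/def2-SVP. +0.1 kcal/mol: by so much this step's barrier moves from B3LYP/def2-SVP, 68.1 kcal/mol, to B3LYP-D3(BJ)/def2-SVP, 68.2 kcal/mol. In its class, 122 steps computed alike, the same change comes to +0.3 kcal/mol in the median and to between -0.5 kcal/mol and +1.0 kcal/mol in eight of ten: this step lies inside that span. The class's median move, +0.3 kcal/mol, is small: what counts on a next step of this class computed alike is the allowance: the barrier at B3LYP/def2-SVP with the median added came within 0.8 kcal/mol of the barrier at B3LYP-D3(BJ)/def2-SVP in eight of ten or more of these steps. With nothing added this step's barriers at B3LYP/def2-SVP and at B3LYP-D3(BJ)/def2-SVP lie 0.1 kcal/mol apart; the class's median added gives a sum of 68.4 kcal/mol, 0.2 kcal/mol away: within the allowance; for this one step adding the median widens the miss. The 122 steps counted include this step.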